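Acetamidine and propane exchange partners: `[H]/N=[C:8](/C)[NH2:3].C[CH2:9]C>>[H]/N=[C:8](/C)[CH:9](C)C.[NH3:3]`. How high is the barrier, and what are the lengths of the four changing bonds at the transition state? The answer is wanted in the following convention. The RGD1 data set gives the saddle point and the energies: electronic energies at B3LYP-D3/TZVP in the gas phase, each side as the set optimised it, each molecule on its own. Ours, on the set's geometries, are the bond orders (Wiberg, IAO basis) and the IAO charges, at B3LYP-D3(BJ)/def2-SVP. The set assigned the saddle point to this reaction with a trained classifier, and it reports no path followed from it at a DFT level.

Read the drawn structures. In the reactants, the amidine carbon C8 carries the amino nitrogen N3, and the middle carbon of propane, C9, carries H9. In the products, C8 is bonded to C9, and N3 holds the former H9 as ammonia. So C9-C8 forms, H9-N3 forms, C9-H9 breaks and C8-N3 breaks. The four reacting atoms close a ring of four atoms at the transition state.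

What does that ring look like at the saddle point? The optimised structure has C9-C8 at 2.34 Å and H9-N3 at 1.11 Å and C9-H9 at 1.73 Å and C8-N3 at 1.57 Å at the transition state.

How far has each bond changed there? On the hydrogen's two bonds: C9-H9 stands at 81% of its change in bond order, and H9-N3 stands at 69% of its change in bond order. On the two bonds at C8: C9-C8 stands at 30% of its change in bond order, and C8-N3 stands at 32% of its change in bond order. Setting one pair beside the other, at the transition state, C9-C8 is less advanced than C9-H9, and at the transition state, C8-N3 is less advanced than H9-N3. Where does the transition state sit overall? In bond-order terms, the four forming and breaking bonds have made 53% of their change in bond order on average at the transition state, and the transition state is central.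

What does it cost to hold four atoms in such a ring? The calculation finds a barrier above the separate reactants that comes to 85.9 kcal/mol. How do the two sides compare in energy? Computed for the exchange is a reaction energy that comes to 5.9 kcal/mol. The way back has a reverse barrier above the separate products that comes to 80.0 kcal/mol.

Answer: a barrier of 85.9 kcal/mol above the separate reactants at B3LYP-D3/TZVP; C9-C8 at 2.34 Å and H9-N3 at 1.11 Å and C9-H9 at 1.73 Å and C8-N3 at 1.57 Å at the transition state.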